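`C[CH:8](C)[C:9](O)(O)[CH:7]=O`

Three bonds have to be dealt with in this fragmentation: C7-H8 forms, C8-H8 breaks and C9-C7 breaks. The reactant `C[CH:8](C)[C:9](O)(O)[CH:7]=O` carries an isopropyl carbon C8 with its hydrogen H8, bonded to C9, which bears two hydroxyl groups and the formyl carbon C7. The products are `C[C:8](C)=[C:9](O)O` and `O=[CH2:7]`. In the first product C9-C8 rises to a double bond. In the second product the formyl carbon C7 has taken up H8 and is no longer attached to C9. The hydrogen therefore travels from C8 to C7, two atoms that are both bonded to C9 in the reactant, and the reacting atoms H8, C8, C9 and C7 form a ring of four atoms at the transition state.

The drawn structures leave several things open. Where on the path does the transition state lie? How far has the hydrogen moved there, and how much of the carbon-carbon bond to the formyl group is still in place? Does the transfer of H8 go along with the cleavage of C9-C7, or do these events come one after the other? And how high is the barrier for passing through such a ring?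

Two conventions are needed for the journey along the path. For the bonds, the bond orders are of Wiberg's kind, in the IAO basis. For the energies, what follows is electronic energy at B3LYP-D3(BJ)/def2-SVP in the gas phase wherever nothing else is named, with each barrier counted from the minimum at the reactant end of the path.

The place to begin is the top of the profile, where the position of H8 between its two carbon partners and the state of the link from C9 to the formyl carbon can be read side by side. In the calculation, the transition state lies at 44% of the stretch of the path in which the bonds change. The computed path has the following point there: 44% into the stretch of the path in which the bonds change, the electronic energy at B3LYP-D3(BJ)/def2-SVP in the gas phase stands at 60.8 kcal/mol above the minimum at the reactant end of the path; C7-H8 is 1.23 Å long (bond order 0.65), C8-H8 is 1.68 Å long (0.22), C9-C7 is 1.63 Å long (0.75). The climb to this point is a barrier in electronic energy above the minimum at the reactant end of the path at B3LYP-D3(BJ)/def2-SVP in the gas phase that comes to 60.8 kcal/mol. A single-point energy on the same geometries yields a barrier in electronic energy above the minimum at the reactant end of the path at ωB97M-V/def2-TZVP//B3LYP-D3(BJ)/def2-SVP in the gas phase that comes to 64.6 kcal/mol.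

Beyond the saddle point, the thing to watch is the bond that still ties the nascent formaldehyde to the carbon bearing the two hydroxyl groups, alongside what remains of the old contact between H8 and C8. Further toward the product end, 74% into the stretch of the path in which the bonds change, the electronic energy at B3LYP-D3(BJ)/def2-SVP in the gas phase stands at 44.3 kcal/mol above the minimum at the reactant end of the path; C7-H8 is 1.12 Å long (bond order 0.89), C8-H8 is 2.13 Å long (0.01), C9-C7 is 1.88 Å long (0.38).

The question of sequence remains. It can be put for the hydrogen's new bond and the carbon-carbon bond, and likewise for the hydrogen's old bond and the carbon-carbon bond. On the side of the new bond, along the path C9-C7 lags behind C7-H8. On the side of the old bond, along the path C8-H8 changes before C9-C7.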